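`CO[C:2](=O)[C@@:5]1(C)[CH:1]=[CH:7][C:6](C(F)F)=[CH:4]1`

The bond to make is C2-C4 and the bond to break is C2-C5, in the step `CO[C:2](=O)[C@@:5]1(C)[CH:1]=[CH:7][C:6](C(F)F)=[CH:4]1>>CO[C:2](=O)[C@H:4]1[C:5](C)=[CH:1][CH:7]=[C:6]1C(F)F`. C2 is the carbonyl carbon of the methyl ester. On the left it sits on C5, a ring carbon that also carries the methyl group. C4 is the neighbour of C5 in the five-membered ring, and it carries one hydrogen on both sides of the arrow. The difluoromethyl group stands on C6 on both sides as well. The ring has to rearrange its double bonds too: C5-C1 rises to a double bond and C6-C7 rises to a double bond, and C4-C6 drops to a single bond and C7-C1 drops to a single bond. The step drawn here, read from left to right, is a [1,5]-sigmatropic shift of an acyl group around a cyclopentadiene ring.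

What does it cost to carry C2 across to C4, and what does the whole step give back? How much do those two numbers depend on the level used to work them out? The saddle point and the minima on both sides were optimised at B3LYP-D3(BJ)/def2-SVP, and every other level below is a single point on those optimised structures. What follows is electronic energy at B3LYP-D3(BJ)/def2-SVP in the gas phase, with each barrier counted from the reactant at its lowest located minimum, wherever nothing else is named.

For the passage of C2 from C5 to C4, the calculation gives a 27.7 kcal/mol barrier at B3LYP-D3(BJ)/def2-SVP in the gas phase, in electronic energy, above the reactant at its lowest located minimum. The step as a whole comes with a -6.2 kcal/mol reaction energy at B3LYP-D3(BJ)/def2-SVP in the gas phase, in electronic energy, between the reactant and the product, each at its lowest located minimum.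

Start with the basis set alone, on the same functional. This single point has a 28.3 kcal/mol barrier at B3LYP-D3(BJ)/def2-TZVP//B3LYP-D3(BJ)/def2-SVP in the gas phase, in electronic energy, above the reactant at its lowest located minimum. For the whole step it has a -5.2 kcal/mol reaction energy at B3LYP-D3(BJ)/def2-TZVP//B3LYP-D3(BJ)/def2-SVP in the gas phase, in electronic energy, between the reactant and the product, each at its lowest located minimum. Going from B3LYP-D3(BJ)/def2-SVP to B3LYP-D3(BJ)/def2-TZVP//B3LYP-D3(BJ)/def2-SVP, in electronic energy in the gas phase, moves the barrier, counted from the reactant at its lowest located minimum, by 0.6 kcal/mol: the two values count as about the same.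

Now comes a different functional, on the basis set of the optimisation. Here the saddle point carries a 26.4 kcal/mol barrier at PBE0-D3(BJ)/def2-SVP//B3LYP-D3(BJ)/def2-SVP in the gas phase, in electronic energy, above the reactant at its lowest located minimum. The whole step carries a -5.9 kcal/mol reaction energy at PBE0-D3(BJ)/def2-SVP//B3LYP-D3(BJ)/def2-SVP in the gas phase, in electronic energy, between the reactant and the product, each at its lowest located minimum. Going from B3LYP-D3(BJ)/def2-SVP to PBE0-D3(BJ)/def2-SVP//B3LYP-D3(BJ)/def2-SVP, in electronic energy in the gas phase, lowers the barrier, counted from the reactant at its lowest located minimum, by 1.3 kcal/mol.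

That functional on the other basis set is next. Its single point yields a 26.8 kcal/mol barrier at PBE0-D3(BJ)/def2-TZVP//B3LYP-D3(BJ)/def2-SVP in the gas phase, in electronic energy, above the reactant at its lowest located minimum. Over the whole step it yields a -5.1 kcal/mol reaction energy at PBE0-D3(BJ)/def2-TZVP//B3LYP-D3(BJ)/def2-SVP in the gas phase, in electronic energy, between the reactant and the product, each at its lowest located minimum. Going from B3LYP-D3(BJ)/def2-SVP to PBE0-D3(BJ)/def2-TZVP//B3LYP-D3(BJ)/def2-SVP, in electronic energy in the gas phase, moves the barrier, counted from the reactant at its lowest located minimum, by 0.9 kcal/mol: the two values count as about the same.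

One other functional remains, on that same basis set. The saddle point now stands with a 28.8 kcal/mol barrier at M06-2X/def2-TZVP//B3LYP-D3(BJ)/def2-SVP in the gas phase, in electronic energy, above the reactant at its lowest located minimum. The whole step stands with a -4.1 kcal/mol reaction energy at M06-2X/def2-TZVP//B3LYP-D3(BJ)/def2-SVP in the gas phase, in electronic energy, between the reactant and the product, each at its lowest located minimum. Going from B3LYP-D3(BJ)/def2-SVP to M06-2X/def2-TZVP//B3LYP-D3(BJ)/def2-SVP, in electronic energy in the gas phase, raises the barrier, counted from the reactant at its lowest located minimum, by 1.1 kcal/mol.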